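Look at the step as drawn: `COC(OC)[C:3](=O)[C:2]1(C)[CH:8]=[CH:6][CH:5]=[CH:1]1>>COC(OC)[C:3](=O)[C@H:8]1[C:2](C)=[CH:1][CH:5]=[CH:6]1`. Which bonds have to be made and broken? C3-C8 has to form and C3-C2 has to break. As drawn, from left to right, this step is a [1,5]-sigmatropic shift of an acyl group around a cyclopentadiene ring.

Now read the ring. At the start, C2 carries the methyl group and the ketone carbon C3, which also bears the carbon with the two methoxy groups. C8 is a ring neighbour of C2, so the group moves one atom along the five-membered ring. What happens to the ring bonds? As drawn, C8-C6 and C5-C1 drop to single bonds, while C2-C1 and C6-C5 rise to double bonds. C2 keeps its methyl group, and C8 ends up holding both its hydrogen and the ketone carbon.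

You want a barrier now, and a barrier is always a barrier at some level. The saddle point and the minima on both sides were optimised at B3LYP-D3(BJ)/def2-SVP, and every other level here is a single point on those structures. Two questions stay open: how high is the barrier at each level, and how far does the number differ from one level to the next?

Energies are given in electronic energy at B3LYP-D3(BJ)/def2-SVP in the gas phase and a barrier is counted from the reactant at its lowest located minimum, unless something else is named. Start at the geometry's own level. The calculation finds a barrier that comes to 19.7 kcal/mol above the reactant at its lowest located minimum, in electronic energy at B3LYP-D3(BJ)/def2-SVP in the gas phase. For the step as a whole, it has a reaction energy that comes to -3.2 kcal/mol between the reactant and the product, each at its lowest located minimum, in electronic energy at B3LYP-D3(BJ)/def2-SVP in the gas phase.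

Next comes the level that leaves out the dispersion term. This single point yields a barrier that comes to 18.9 kcal/mol above the reactant at its lowest located minimum, in electronic energy at B3LYP/def2-SVP//B3LYP-D3(BJ)/def2-SVP in the gas phase. Beside it stands a reaction energy that comes to -3.6 kcal/mol between the reactant and the product, each at its lowest located minimum, in electronic energy at B3LYP/def2-SVP//B3LYP-D3(BJ)/def2-SVP in the gas phase. What does the dispersion term do to the barrier here? At B3LYP-D3(BJ)/def2-SVP, in electronic energy, the D3(BJ) dispersion term moves the barrier, counted from the reactant at its lowest located minimum, by 0.8 kcal/mol: the two values count as about the same.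

The last level changes the functional and the basis set in one move. On the same structures, you get a barrier that comes to 21.6 kcal/mol above the reactant at its lowest located minimum, in electronic energy at ωB97X-D/6-311+G(d,p)//B3LYP-D3(BJ)/def2-SVP in the gas phase. For the whole step, there is a reaction energy that comes to -2.9 kcal/mol between the reactant and the product, each at its lowest located minimum, in electronic energy at ωB97X-D/6-311+G(d,p)//B3LYP-D3(BJ)/def2-SVP in the gas phase. And how large is the shift against the geometry's own level? From B3LYP-D3(BJ)/def2-SVP to ωB97X-D/6-311+G(d,p)//B3LYP-D3(BJ)/def2-SVP the barrier, counted from the reactant at its lowest located minimum, rises by 1.9 kcal/mol; both barriers are in electronic energy in the gas phase.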